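Take the drawing as a chemist would, left to right: `c1(cc([c:3]([cH:1][cH:6]1)OC)OC)-c1cccc(n1)-c1nc2c(cc(cc2)Cl)[nH]1.[CH3:5]>>c1(-c2nc3c([nH]2)cc(cc3)Cl)cccc(n1)C1=CC(=[C:3](OC)[C@@H:1]([CH:6]1)[CH3:5])OC`. To the forecaster the first question was what the ring would have to pay. The forecaster reasoned that attack on C1 would cost part of the ring's special stability, and the forecaster judged that a strong new carbon-carbon sigma bond would repay that cost.

As drawn, the step is an addition of a small carbon radical to a carbon of a six-membered aromatic ring.

The forecaster expected C1 to go from flat to tetrahedral as C1-C5 formed. The unpaired electron in the adduct should spread over C3, C6 and the ring carbon para to C1. The forecaster reasoned that the methoxy group on C3 would give some help through its oxygen lone pair. The forecaster assumed that the other methoxy group and the pyridyl-bearing carbon would add little because they would sit on nodes. Access to C1 should be easy because that carbon would carry only hydrogen. The neighbouring methoxy group should be able to turn aside.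

The forecaster reasoned that a methyl radical adding to plain benzene would be the closest yardstick. That barrier should come down slightly here, since the forecaster pictured an electron-rich ring and a large polarizable substrate whose dispersion attraction would draw the radical in. The forecaster judged the transition state to be early, with the methyl group only slightly pyramidalized. The forecaster inferred a long forming bond at that point.

Now to the calculation. Counting starts at the separate molecules, with gas-phase electronic energy. A neural network potential named OrbMol v2 gave both energies and geometries.

The overall step comes to a reaction energy of -12.8 kcal/mol between the separate, relaxed molecules of both sides. The addition itself costs a barrier of 9.8 kcal/mol. The blind guess of 7.0 kcal/mol for the barrier turned out 2.8 kcal/mol too low. The barrier belongs to one starting conformer.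

In the drawn product C1 carries the methyl group and a hydrogen, and single bonds join it to C3 and C6. On one side of that carbon the ring shows C1-C6 at 1.39 Å in the path's first minimum, C1-C6 measuring 1.42 Å at the saddle point and C1-C6 measuring 1.50 Å at the product end of the path. On the other side the optimised structures have C3-C1 of length 1.38 Å at the path's start, C3-C1 measuring 1.41 Å at the saddle point and C3-C1 measuring 1.50 Å at the product end.

That leaves the new bond. The product holds it with C1-C5 of length 1.55 Å at the path's product end. The saddle point shows a C1-C5 separation of 2.15 Å in the transition structure. The guess of 2.30 Å for C1-C5 ended up 0.15 Å too long. The potential was built to copy ωB97M-V with def2-TZVPD. The energy of the separated reactants was raised by four tenths of a kcal/mol, a correction fitted to DFT on similar steps.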